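Which groups sit on the reacting atoms of this step, `COc1cccc([C@@:3]2(C)[CH2:7][C:5](=O)[N:6]2C)c1>>COc1cccc([C:3](C)=[CH2:7])c1.C[N:6]=[C:5]=O`?

The step drawn here, read from left to right, is a [2+2] cycloreversion of a beta-lactam to an alkene and an isocyanate.

C3 is a quaternary ring carbon and the one stereocentre of the molecule as drawn. It bears a methyl group and an aryl ring, and that aryl ring carries a methoxy group meta to the carbon joined to C3. Next to C3 stands C7, a methylene carbon with two hydrogens. N6 bears a methyl group, and C5 is the carbonyl carbon of the lactam, with its oxygen doubly bonded.

How are these atoms linked? The ring runs from C3 to C7, on to C5, on to N6 and back to C3, a four-membered ring with the amide unit between C5 and N6.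

Which bonds break? Two ring bonds break: C7-C5, between the methylene carbon and the carbonyl carbon, and C3-N6, between the quaternary carbon and the amide nitrogen. The ring comes apart into two molecules, one holding C3 and C7, the other holding N6 and C5.

What is new in the products? C7-C3 rises to a double bond, and C7 is now the methylene end of the alkene, while C3 is an alkene carbon bearing the methyl group and the aryl ring. N6-C5 rises to a double bond, and C5 now bears two double bonds, one to N6 and one to its oxygen.

Counted from the reactant at its lowest located minimum: electronic energies, gas phase, geometries from B3LYP-D3(BJ)/def2-SVP throughout. This step's barrier is 46.2 kcal/mol at B3LYP-D3(BJ)/def2-SVP and 41.9 kcal/mol at B3LYP-D3(BJ)/def2-TZVP: it moves by -4.3 kcal/mol. The median move among 46 steps of its class computed alike is -4.9 kcal/mol; between -5.3 kcal/mol and -4.2 kcal/mol fall eight of ten moves: this step lies inside that span. For a next step computed alike expect the barrier at B3LYP-D3(BJ)/def2-TZVP within 0.7 kcal/mol of its barrier at B3LYP-D3(BJ)/def2-SVP plus the class's median: in the class itself that held for eight of ten or more of the steps. Left as they are, this step's two barriers are 4.3 kcal/mol apart; the sum comes to 41.3 kcal/mol with the median, 0.6 kcal/mol away: within the allowance. None of the 46 steps counted is this step. On the same geometries the more reliable ωB97M-V/def2-TZVP gives this step a barrier of 51.9 kcal/mol.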